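Student: How high is the barrier when the methoxy group and the neighbouring carbon swap places in `C[O:7][C:3](C)(C)[CH:8](N)[CH:2](C)O`, and what does the transition state look like?

Tutor: Let us start where somebody would start who has only the drawings. The forecaster thought of an exchange of two substituents across the bond that joins C3 and C8. Read it off the labelled reaction, `C[O:7][C:3](C)(C)[CH:8](N)[CH:2](C)O>>C[O:7][CH:8](N)[C:3](C)(C)[CH:2](C)O`. In the reactant O7 of the methoxy group sits on C3, the carbon with the two methyl groups. C8 carries the amino group and is joined to C2, the carbon that bears a methyl and a hydroxyl group. In the product `C[O:7][CH:8](N)[C:3](C)(C)[CH:2](C)O` the two have changed seats. C3-O7 breaks and C8-O7 forms. C8-C2 breaks and C3-C2 forms. The link between C3 and C8 is drawn on both sides of the arrow.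

From this the forecaster reasoned that both migrating groups would have to be partly bonded to two centres at once, and it reasoned that such a four-centre arrangement should be costly. The forecaster argued that the lone pairs of the oxygen could bridge the two carbons, which should take something off the price. It thought that the amino group might support positive character at C8 as C2 leaves, and that the two methyl groups might do the same at C3 as O7 leaves. The forecaster judged reactant and product to be about equal in stability, since both would keep an ether, an amine and an alcohol. A high barrier was therefore expected. The forecaster assumed that both pairs of bonds would change in step, so the transition state was expected in the middle of the path. Each of the two bonds at C8 was expected roughly midway between a bonded and a nonbonded distance.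

Now to the calculation, geometry first. The reacting atoms form a ring of four atoms at the saddle point, and the vibration that carries the molecule across it has a single imaginary frequency of 598i cm-1. Take the breaking carbon-carbon bond. The optimised reactant has C8-C2 at 1.55 Å at the reactant end of the path, and the saddle point has C8-C2 at 2.23 Å at the transition state. On this distance, the forecast of 2.10 Å for C8-C2 was 0.13 Å too short, which counts as a hit. The new bond to oxygen comes next: the computed structure shows C8-O7 at 2.33 Å, against C8-O7 at 1.43 Å at the product end of the path. The blind forecast of 1.90 Å for C8-O7 at the transition state was 0.43 Å too short.

Lengths alone do not tell how much bonding is left, and for that we need one convention: by bond order is meant the Wiberg bond order in the IAO basis, by charge the IAO charge, at B3LYP-D3(BJ)/def2-SVP. For the two breaking bonds, C3-O7 stands at 86% of its change in bond order at the transition state, and C8-C2 stands at 69% of its change in bond order. For the two forming bonds, C3-C2 stands at 26% of its change in bond order, and C8-O7 stands at 9% of its change in bond order. Breaking thus runs well ahead of forming, so the guess that the bonds would change in step does not hold. The oxygen in transit is worth a look as well: the calculation assigns O7 with a charge of -0.41 e at the reactant end of the path and O7 with a charge of -0.69 e at the transition state. Over the whole ring, on average the four forming and breaking bonds stand at 48% of their change in bond order. As to where the saddle point lies on the path, the blind forecast that the transition state would be central holds: the saddle point is central.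

That leaves your question about the height. A word on how the energies are meant: the level is ωB97M-V/def2-TZVP//B3LYP-D3(BJ)/def2-SVP in the gas phase and the energies are given in electronic energy, unless something else is named; a barrier is counted from the minimum at the reactant end of the path. Between the two ends the calculation finds a reaction energy in electronic energy between the minima at the two ends of the path at ωB97M-V/def2-TZVP//B3LYP-D3(BJ)/def2-SVP in the gas phase that comes to -7.4 kcal/mol. At this level the reaction is more downhill than the forecaster's guess of about equal stability implied. The climb itself comes out as an 85.6 kcal/mol barrier in electronic energy above the minimum at the reactant end of the path at ωB97M-V/def2-TZVP//B3LYP-D3(BJ)/def2-SVP in the gas phase. Set against that figure, the blind forecast of 52.0 kcal/mol for the barrier in electronic energy above the minimum at the reactant end of the path at ωB97M-V/def2-TZVP//B3LYP-D3(BJ)/def2-SVP in the gas phase was 33.6 kcal/mol too low.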